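Which bonds have to be made and broken in `CC(=O)[N-:8][N+:9](C)=[CH2:3].c1csc([C:1]#[CH:7])c1>>CC(=O)[N:8]1[N:9](C)[CH2:3][C:1](c2cccs2)=[CH:7]1`?

As drawn, from left to right, this step is a 1,3-dipolar cycloaddition of an azomethine imine to an alkyne.

Two bonds form, C3-C1 and N8-C7. No bond breaks: C3-N9 drops to a single bond, and C1-C7 goes from a triple to a double bond.

What does each molecule bring to these bonds? In `[CH2:3]=[N+:9](C)[N-:8]C(C)=O`, N9 carries the positive charge, a methyl group and the methylene carbon C3, to which it is double-bonded. Its neighbour N8 carries the negative charge and an acetyl group. In `[CH:7]#[C:1]c1cccs1`, C1 is the inner alkyne carbon and bears a thiophene ring, attached at the ring carbon next to sulfur; C7 is the alkyne end and bears one hydrogen.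

What is new in `CC(=O)[N:8]1[CH:7]=[C:1](c2cccs2)[CH2:3][N:9]1C`? It has a five-membered ring of N8, N9, C3, C1 and C7, and both formal charges are gone. C3 is now a ring methylene, C1 holds the thiophene ring on the ring double bond, and C7 bears its hydrogen and N8.

The geometries come from B3LYP-D3(BJ)/def2-SVP; the barriers, electronic energies in the gas phase, count from the separated molecules.

This step's barrier reads 7.5 kcal/mol at B3LYP-D3(BJ)/def2-SVP and 11.4 kcal/mol at B3LYP-D3(BJ)/def2-TZVP, a move by +3.9 kcal/mol.

Eight of ten of the 54 steps of its class computed alike show a move between +2.9 kcal/mol and +4.3 kcal/mol, with a median of +3.3 kcal/mol: this step lies inside that span.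

For a next step of this class computed alike, add the class's median to its barrier at B3LYP-D3(BJ)/def2-SVP and allow 1.0 kcal/mol either way for the barrier at B3LYP-D3(BJ)/def2-TZVP: it held in eight of ten or more of these steps.

Left as it stands, this step's 7.5 kcal/mol at B3LYP-D3(BJ)/def2-SVP lies 3.9 kcal/mol from its barrier at B3LYP-D3(BJ)/def2-TZVP; the sum with the median, 10.8 kcal/mol, is 0.6 kcal/mol off, within the allowance.

This step is one of the 54 steps counted.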